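Take the structures as drawn, `c1coc([C:2](/[CH:7]=[CH:3]\[CH:6]=[CH2:5])=[CH2:9])c1>>c1coc([C:2]2=[CH:7][CH:3]=[CH:6][CH2:5][CH2:9]2)c1`, and start with what sits on the reacting atoms. As drawn, from left to right, this step is a 6 pi electrocyclic ring closure. Which groups do you find there? Read along the open chain of six carbons: C9, C2, C7, C3, C6, C5. C2 carries the one substituent on that chain, a furan ring joined through the ring carbon next to its oxygen. Beyond the chain, the other five carbons bear hydrogen alone: C9 and C5 are methylene ends, and C7, C3 and C6 hold one hydrogen each. So the furan ring stands directly on an inner carbon of the triene, right next to the end C9.

Where are the double bonds in the reactant? You count three, alternating with two single bonds: C2-C9, C3-C7 and C5-C6 are double, while C2-C7 and C3-C6 are single. The central double bond, C3-C7, is drawn cis, with C2 and C6 on the same side of it. Is any ring drawn on the left of the arrow apart from the furan? Look again, and you find none.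

Now, which bonds change? Compare the two chain ends: C5 and C9 stand apart in the reactant and are joined in the product, so C5-C9 forms. C2-C9 drops to a single bond, C3-C7 drops to a single bond, and C5-C6 drops to a single bond. C2-C7 rises to a double bond, and C3-C6 rises to a double bond. Every hydrogen stays on its carbon, and the furan ring is drawn alike on both sides of the arrow.

What is new in the product? A six-membered carbon ring, in which C5 and C9 are neighbouring methylene groups and C2 bears the furan ring on a ring double bond.

In this class one molecule passes through the saddle point; level, geometries and harmonic frequencies: B3LYP-D3(BJ)/def2-SVP; an ideal gas, 298.15 K, 1 atm; barriers count from the reactant at its lowest located minimum. Added here are the changes in zero-point energy and thermal enthalpy and the entropy term, which is minus the temperature times the change in entropy. The barrier goes from 23.8 kcal/mol in electronic energy to 24.6 kcal/mol in free energy: by +0.8 kcal/mol. One molecule keeps its translation and nearly all its rotation: the entropy term alone comes to +1.6 kcal/mol. Over 173 counted reactions of the class: a median of +0.8 kcal/mol, 0.0 kcal/mol to +1.3 kcal/mol for four in five; here it lies inside that range. A margin of 0.8 kcal/mol around the electronic barrier plus 0.8 kcal/mol took in at least four in five of these reactions: keep it for a further reaction. 23.8 kcal/mol plus 0.8 kcal/mol makes 24.6 kcal/mol; computed: 24.6 kcal/mol; the gap, 0.0 kcal/mol, lies inside the margin.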